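Which bonds have to be made and broken in `c1ccc([C:10]([CH:3]=[C:2]=[O:4])=[O:6])cc1.[CH2:8]=[O:9]>>c1ccc([C:10]2=[CH:3][C:2](=[O:4])[O:9][CH2:8][O:6]2)cc1`?

The step drawn here, read from left to right, is a [4+2] cycloaddition of an alpha-oxoketene with a carbonyl compound to a 1,3-dioxin-4-one.

Which atoms are joined anew? O6-C8 and C2-O9 are the two new bonds. Each links an atom of one molecule to an atom of the other. No pair of bonded atoms comes apart on the way to the product side.

What are the molecules on the two sides? On the left stands the alpha-oxoketene `[O:4]=[C:2]=[CH:3][C:10](=[O:6])c1ccccc1`. Its carbonyl carbon C10 bears a phenyl group and the oxygen O6. C10 is bonded to C3, which carries one hydrogen and is doubly bonded to the ketene carbon C2, and C2 is doubly bonded to O4. Beside it stands formaldehyde `[CH2:8]=[O:9]`, with C8 doubly bonded to O9 and carrying two hydrogens. On the right stands the single molecule `O=C1C=C(c2ccccc2)OCO1`.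

What becomes of the double bonds? O6-C10, C8-O9 and C3-C2 each drop to a single bond, and C10-C3 rises to a double bond.

What does the new ring hold? It has six atoms: C10, C3, C2, O9, C8 and O6. C8 stands between the two ring oxygens, and O4 stays outside the ring as the carbonyl oxygen on C2.

The two levels differ in how the energy is computed, not in the structures: the geometries are those of B3LYP-D3(BJ)/def2-SVP; by reaction energy is meant the difference between the separate, relaxed molecules of the two sides; all energies are electronic energies in the gas phase. At M06-2X/def2-TZVP this step's reaction energy is -38.0 kcal/mol; at ωB97M-V/def2-TZVP it is -35.2 kcal/mol: a shift of +2.8 kcal/mol. Within the class, over 473 counted steps, shifts run from +1.2 kcal/mol to +2.5 kcal/mol in eight cases of ten, with a median of +1.9 kcal/mol; among those counted, this step lies over that span. Given a further step of the class, its reaction energy at M06-2X/def2-TZVP plus 1.9 kcal/mol stands for the one at ωB97M-V/def2-TZVP, allowing 0.7 kcal/mol, as far as that span reaches from the median; the margin is on the shift between the two levels alone, not on how accurate either level is. For this step the rule yields -38.0 kcal/mol plus 1.9 kcal/mol, that is -36.1 kcal/mol; the value computed at ωB97M-V/def2-TZVP is -35.2 kcal/mol, a gap of 0.9 kcal/mol, outside the margin.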